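Take the step as drawn, `COC(=O)[C:8]#[N+:9][N-:2]C.C[C:7](CC(F)(F)F)=[O:1]>>COC(=O)[C:8]1=[N:9][N:2](C)[C@@:7](C)(CC(F)(F)F)[O:1]1`. An ester group sits on C8, a methyl group sits on N2, and N9 stands between them with no group of its own. On the other side, C7 carries a methyl group and a methylene end bearing a trifluoromethyl group, and O1 is doubly bonded to C7.

Partner A is `C[N-:2][N+:9]#[C:8]C(=O)OC`, which bears N2, C8 and N9, and partner B is `C[C:7](=[O:1])CC(F)(F)F`, which bears O1 and C7.

The step drawn here, read from left to right, is a 1,3-dipolar cycloaddition of a nitrile imine to a carbonyl group.

Two bonds form, C8-O1 and N2-C7, and the product holds a ring of five atoms: C8, N9, N2, C7 and O1. O1-C7 drops to a single bond, and C8-N9 is drawn triple on the left and double on the right. Three questions are open. How far have the new bonds come at the transition state, and does one stand ahead of the other? Which partner gives up electrons? What does it cost to bend each partner into shape?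

Start with the geometry. The optimised structure has 2.07 Å for C8-O1 and 2.21 Å for N2-C7 at the transition state. Against these stand C8-O1 at 1.37 Å at the product end of the path and N2-C7 at 1.49 Å.

How far has each new bond come in bond order? The charges are IAO charges and the bond orders are of Wiberg's kind, in the IAO basis, at B3LYP-D3(BJ)/def2-SVP. In the calculation, C8-O1 stands at 24% of its change in bond order at the transition state, and N2-C7 stands at 27% of its change in bond order. N2-C7 and C8-O1 are about equally far along at the transition state, and this is an early transition state.

Which way does charge move? Partner A has given up 0.10 e of charge at the transition state, and partner B has taken up 0.10 e of charge at the transition state.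

Energies enter from here on, and here the level is ωB97M-V/def2-TZVP//B3LYP-D3(BJ)/def2-SVP in the gas phase, energies are told in enthalpy and a barrier is measured from the separated molecules, save where something else is named. Which pairing of frontier orbitals has the narrower gap? The gap from the HOMO of partner B to the LUMO of partner A at B3LYP-D3(BJ)/def2-SVP, 6.1 eV, is larger than the gap from the HOMO of partner A to the LUMO of partner B at B3LYP-D3(BJ)/def2-SVP, 5.5 eV.

How high is the climb to the transition state? The calculation gives an 8.5 kcal/mol barrier at ωB97M-V/def2-TZVP//B3LYP-D3(BJ)/def2-SVP in the gas phase, in enthalpy, above the separated molecules.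

What does the bending cost? The electronic distortion energy of partner B at B3LYP-D3(BJ)/def2-SVP in the gas phase, 6.0 kcal/mol, is smaller than that of partner A, 15.6 kcal/mol. The 15.6 kcal/mol of electronic energy to distort partner A, the 6.0 kcal/mol of electronic energy to distort partner B and the electronic interaction energy of -17.5 kcal/mol between them add up to the barrier of 4.1 kcal/mol in electronic energy above the separated molecules at B3LYP-D3(BJ)/def2-SVP in the gas phase.

Where does the step end? The five-membered ring closes with a reaction energy of -50.7 kcal/mol at ωB97M-V/def2-TZVP//B3LYP-D3(BJ)/def2-SVP in the gas phase, in enthalpy, between the separate, relaxed molecules of the two sides.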